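Which groups sit on the reacting atoms of `CC(=O)OCc1cc[c:4](-[c:6]2[n:9][o:5][c:8](=O)[o:3]2)cn1>>CC(=O)OCc1cc[c:4]([N:9]=[C:6]=[O:3])cn1.O=[C:8]=[O:5]`? C4 is a carbon of a pyridine ring and carries the dioxazolone through C6. Its two neighbours in that ring are carbons bearing hydrogen, and one of them stands next to the ring nitrogen.

The step drawn here, read from left to right, is a loss of carbon dioxide from a dioxazolone to an isocyanate (the Lossen type).

What is each molecule? The left side holds a single molecule, a pyridine with two substituents. Its dioxazolone is a five-membered ring of C6, N9, O5, C8 and O3, and C8 also bears a carbonyl oxygen outside the ring. Para to C4 stands a methylene carbon bearing the acetate ester group, and this methylene sits on the pyridine carbon next to the ring nitrogen. The right side holds two molecules: the pyridyl isocyanate and carbon dioxide.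

Which bond is new on the product side? One bond forms, C4-N9, and the pyridine carbon now carries nitrogen where it carried carbon.

Which bonds are gone? Three bonds break. C4-C6 joined the pyridine to the dioxazolone. N9-O5 and C8-O3 are bonds of the five-membered ring, and losing both parts the ring into two fragments.

What becomes of the atoms of those fragments? C6-O3 rises to a double bond, and C6 stands between N9 and O3 in the isocyanate, with O3 at its end. O5-C8 rises to a double bond as well, and C8 stands between O5 and the former carbonyl oxygen in carbon dioxide.

All energies are electronic energies in the gas phase; by reaction energy is meant the difference between the separate, relaxed molecules of the two sides; the two levels differ in how the energy is computed, not in the structures: the geometries are those of B3LYP-D3(BJ)/def2-SVP. This step's reaction energy reads -39.9 kcal/mol at M06-2X/def2-TZVP and -38.3 kcal/mol at ωB97M-V/def2-TZVP; that is a shift of +1.6 kcal/mol. Within the class, over 256 counted steps, the same change of level shifts the reaction energy by +1.6 kcal/mol in the median, by +1.4 kcal/mol to +1.9 kcal/mol in eight of ten; this step is among those counted and lies inside that span. As to a further step of the class, the estimate of the reaction energy at ωB97M-V/def2-TZVP is the value at M06-2X/def2-TZVP plus 1.6 kcal/mol, with a margin of 0.3 kcal/mol, as far as that span reaches from the median; the margin tells how well the one level can stand in for the other in this class, not how accurate either is. Worked on this step, -39.9 kcal/mol plus 1.6 kcal/mol makes -38.3 kcal/mol: the value at ωB97M-V/def2-TZVP, to the tenth.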